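`C=[C:4]1[O:9][C:5](=O)[C@:3]1(C)c1ccncc1`

Note to self: start with what hangs on the ring. C3 carries a methyl group and a pyridine ring, joined through the carbon opposite the ring nitrogen, and its two remaining bonds run to C4 and C5. C4 carries a methylene end through a double bond, and C5 is a carbonyl carbon. The step as drawn: `C=[C:4]1[O:9][C:5](=O)[C@:3]1(C)c1ccncc1>>C=[C:4]=[O:9].C[C:3](c1ccncc1)=[C:5]=O`. As drawn, from left to right, this step is a [2+2] cycloreversion of a 4-alkylidene beta-lactone to two ketenes. The reactant, `C=[C:4]1[O:9][C:5](=O)[C@:3]1(C)c1ccncc1`, is a lactone with four atoms in its ring. O9 is the ring oxygen, bonded to C4 and C5. On the right stand two separate molecules. `C=[C:4]=[O:9]` is the plain ketene: methylene end, C4 and O9 in a row. `C[C:3](c1ccncc1)=[C:5]=O` is the substituted ketene, with the carbonyl oxygen on C5 and the methyl group and the pyridine ring on C3. C3-C4 breaks and C5-O9 breaks; these two ring bonds share no atom. No pair of atoms unbonded in the reactant is joined on the right. The new bonds are second bonds between ring neighbours: C3-C5 rises to a double bond and O9-C4 rises to a double bond. C3 is drawn as a stereocentre in the reactant; in the substituted ketene it has three neighbours and a double bond, and that stereocentre is gone. Only the level of the energy changes: the geometries are those of B3LYP-D3(BJ)/def2-SVP; electronic energies in the gas phase are used throughout; each reaction energy is taken between the separate, relaxed molecules of the two sides. For this step the calculation gives a reaction energy of 24.8 kcal/mol at B3LYP-D3(BJ)/def2-SVP and of 18.2 kcal/mol at B3LYP-D3(BJ)/def2-TZVP: the reaction energy shifts by -6.6 kcal/mol. In this class, with 54 steps counted, the same change of level shifts the reaction energy by -6.3 kcal/mol in the median, by -7.4 kcal/mol to -6.0 kcal/mol in eight of ten; among those counted, this step lies inside that span. For a further step of this class, the class's rule gives its reaction energy at B3LYP-D3(BJ)/def2-TZVP as the one at B3LYP-D3(BJ)/def2-SVP less 6.3 kcal/mol, with a margin of 1.1 kcal/mol, as far as that span reaches from the median; that margin is on the change of level alone. Worked on this step, 24.8 kcal/mol less 6.3 kcal/mol makes 18.5 kcal/mol, against 18.2 kcal/mol at B3LYP-D3(BJ)/def2-TZVP; the difference, 0.3 kcal/mol, is inside the margin. B3LYP-D3(BJ)/def2-TZVP puts this step's reaction energy too low: on the same geometries ωB97M-V/def2-TZVP gives +26.0 kcal/mol.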